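`N/[N:3]=[N:2]\C[C:5](=O)[OH:6]`

Two bonds have to be made and one broken. C5-N2 forms, O6-N3 forms, and C5-O6 breaks. The double bond N3-N2 drops to a single bond. The whole change is written `N/[N:3]=[N:2]\C[C:5](=O)[OH:6]>>N[N:3]([N:2]1C[C:5]1=O)[OH:6]`.

What do the drawn structures say about these atoms? In the reactant `N/[N:3]=[N:2]\C[C:5](=O)[OH:6]`, C5 is the carbon of the acid group and O6 is its hydroxyl oxygen. N2 is joined to C5 through one methylene carbon, and N3 is the neighbour of N2 and carries the terminal amino group. In the product `N[N:3]([N:2]1C[C:5]1=O)[OH:6]`, C5, N2 and the methylene carbon make a ring of three atoms, C5 keeps its carbonyl oxygen, and the hydroxyl group stands on N3. So the hydroxyl group travels from carbon to nitrogen while the small ring closes. The reacting atoms C5, N2, N3 and O6 form a ring of four atoms at the transition state.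

Three questions are open. Do the two new bonds change at one time or one after the other? Where on the path does the transition state lie? How high is the barrier?

Two conventions come before any number. For the bonds, the charges are IAO charges and the bond orders are of Wiberg's kind, in the IAO basis. For the energies, unless something else is named, an energy here is an electronic energy at B3LYP-D3(BJ)/def2-SVP in the gas phase, and a barrier is counted from the minimum at the reactant end of the path.

Where do the atoms stand in the opening quarter of the bond-changing stretch? The things to look at are the distance between the acid carbon and N2, the distance between the hydroxyl oxygen and N3, and the state of the old carbon-oxygen bond. The calculation gives a point there: 25% into the stretch of the path in which the bonds change, the electronic energy at B3LYP-D3(BJ)/def2-SVP in the gas phase stands at 67.3 kcal/mol above the minimum at the reactant end of the path; C5-N2 is 1.69 Å long (bond order 0.41), O6-N3 is 2.25 Å long (0.03), C5-O6 is 1.58 Å long (0.80).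

Does the path pause anywhere between the two ends? According to the calculation, the path runs in one stage.

Where is the top? The calculation finds that the transition state comes at 60% of the stretch of the path in which the bonds change. Going by the bonds themselves, judged by how far the bond changes have come, the transition state is late.

What does the molecule look like beyond the top? The hydroxyl oxygen is again the atom to watch, with its old partner on one side and its new partner on the other, and the ring bond to N2 is worth a second look. The calculation gives this picture of the far side: 76% into the stretch of the path in which the bonds change, the electronic energy at B3LYP-D3(BJ)/def2-SVP in the gas phase stands at 89.9 kcal/mol above the minimum at the reactant end of the path; C5-N2 is 1.44 Å long (bond order 0.90), O6-N3 is 1.77 Å long (0.64), C5-O6 is 2.18 Å long (0.13).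

How high is the climb? For the path followed above the calculation gives a barrier of 93.5 kcal/mol in electronic energy above the minimum at the reactant end of the path at B3LYP-D3(BJ)/def2-SVP in the gas phase. On the same geometries a second method gives a barrier of 97.0 kcal/mol in electronic energy above the minimum at the reactant end of the path at ωB97M-V/def2-TZVP//B3LYP-D3(BJ)/def2-SVP in the gas phase.

One question is left, the sequence of the two new bonds. Each has a midpoint of its own on the path: C5-N2 is half changed at 37% of the stretch of the path in which the bonds change, and O6-N3 is half changed at 61% of that stretch. As for the sequence, along the path O6-N3 lags behind C5-N2.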